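A: In `O=C[NH:9][CH:6]1C[CH2:3]1>>O=C[NH+:9]=[C-:6]C[CH3:3]`, which bonds have to be made and broken, and what margin do I keep on the barrier of a further step like it?

B: C3-H6 has to be made, and C6-H6 and C6-C3 have to be broken. A carbon-hydrogen bond forms, a carbon-carbon bond breaks, a carbon-hydrogen bond breaks and a carbon-nitrogen single bond becomes a double bond: this pattern the step shares with the other members of its class, steps that start from one molecule, all from two public data sets, all recomputed at one level. The sorting looks at the changing bonds and at which of them share an atom, at nothing beyond in the molecule; the members hold up to 10 non-hydrogen atoms. The reactant is a formamide with a cyclopropyl group on nitrogen. N9 carries one hydrogen, the formyl group and C6. The three-membered ring consists of C6, C3 and one unlabelled methylene carbon. C6 bears H6, N9 and the two ring carbons, and C3 is a ring methylene with two hydrogens of its own. H6 passes from C6 to C3, the ring partner of C6 across the bond that breaks. Both bonds that are lost sit at C6, and the new bond sits at C3. At the saddle point, three of the four named atoms form a ring, and the other labelled atom lies outside it. The product is an open chain: C3 is now a methyl carbon that bears the former H6, and it reaches C6 through the unlabelled methylene carbon. C6 bears no hydrogen and a formal negative charge, N9-C6 rises to a double bond, and N9 bears a formal positive charge.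

Both barriers count from the minimum at the reactant end of the path, at B3LYP-D3(BJ)/def2-SVP in the gas phase, with geometries and harmonic frequencies of that level; in this class one molecule passes through the saddle point. The zero-point energy is the vibrational energy left at absolute zero; the saddle point's share less the starting point's is added to the electronic barrier. This step's barrier is 59.4 kcal/mol in electronic energy and 55.8 kcal/mol with zero-point energy: a correction of -3.6 kcal/mol. Counted over 89 of the class's steps, the correction has a median of -5.0 kcal/mol; the middle four fifths reach from -5.6 kcal/mol to -4.2 kcal/mol; the step told here lies over that range. With 5.0 kcal/mol taken off, the electronic barrier met the barrier with zero-point energy within 0.8 kcal/mol in at least four of five counted steps; the same serves for a further step of the class. What the median correction gives here, 54.4 kcal/mol, misses the computed 55.8 kcal/mol by 1.4 kcal/mol: outside the margin.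

How often such an estimate holds was counted on some computed cases of the class; for further cases it may hold less often.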